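The forecaster could see the structures, the bonds that change, the level and the medium. What it could not see was any number of the calculation. The step as drawn is `[C:10]([O:12][c:2]1[cH:7][c:4](C(=O)c2c(CC)oc3ccccc32)[cH:5]c[c:11]1Br)(C)(C)[CH:9]=[CH2:6]>>o1c(c(C(=O)[C:4]2=[CH:5]C=[C:11]([C:2]([C@H:7]2[CH2:6][CH:9]=[C:10](C)C)=[O:12])Br)c2ccccc21)CC`. Read left to right, the step is the Claisen rearrangement of an allyl aryl ether.

In the reactant, O12 joins the ring carbon C2 to C10, a carbon that bears two methyl groups and the vinyl unit of C9 and C6. C7 is a ring carbon with one hydrogen, and it stands between C2 and C4. C4 carries the ketone linked to the ethyl-substituted benzofuran, and C11 carries the bromine. Two bonds are marked as changing by formation or cleavage: C6-C7 forms and C10-O12 breaks. In the product, O12 is a carbonyl oxygen on C2, C7 bears the new chain through C6, the C6-C9 double bond has become single, and C10 with its two methyl groups is doubly bonded to C9.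

The forecaster reasoned that the main cost would be the loss of benzene character in the ring, and it judged the parent allyl aryl ether in the gas phase to be a costly case. The two methyl groups on C10 should lower that cost, since they would weaken the breaking bond and stabilise partial positive charge at C10. The aroyl group on C4 should help a little by stabilising the polarised transition state and the dienone-like product. The forecaster judged that the bromine on C11 would twist the ether from the ring plane at little cost. The forecaster expected a small penalty for attack at C7. The forecaster concluded that these effects would put the barrier under that of the parent ether.

The forecaster pictured a dissociative transition state, in which the tertiary carbon would let cleavage outrun bond formation. The carbon-oxygen bond should be stretched a little past its value in the unsubstituted case. The forming bond should be long, since the ring's resistance to dearomatisation would keep bonding weak.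

The calculation now speaks to these points. The origin of both geometries and energies is the neural network potential OrbMol v2. The zero is the starting minimum, in gas-phase electronic energy. This step carries a reaction energy that comes to 8.0 kcal/mol from the first minimum to the last. Its height comes out as a barrier of 32.8 kcal/mol. The blind forecast of 31.0 kcal/mol for the barrier lies 1.8 kcal/mol under the calculated value. The path began from one initial conformer.

The structure of the saddle point comes next. GFN2-xTB provided the bond orders, of Wiberg's kind. Within the ring, the saddle point has a bond order of 1.19 for C2-C7 at the transition state, a bond order of 1.24 for C7-C4 and a bond order of 1.15 for C2-C11. A second group of bonds has a bond order of 1.48 for O12-C2, a bond order of 1.50 for C4-C5 and a bond order of 1.40 for C9-C10. The vinyl bond has a bond order of 1.49 for C6-C9. The bond that forms and the bond that breaks carry a bond order of 0.33 for C6-C7 and a bond order of 0.24 for C10-O12.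

The distances complete the picture. In the reactant, the breaking bond appears as C10-O12 at 1.46 Å at the reactant end of the path, and the saddle point has C10-O12 of length 2.17 Å in the transition structure. The guess of 2.35 Å for C10-O12 is 0.18 Å longer than the calculated value. The product shows C6-C7 of length 1.57 Å at the path's end, and the saddle point has C6-C7 measuring 2.18 Å at the saddle point. The forecast of 2.45 Å for C6-C7 is 0.27 Å longer than the calculated value. The potential imitates ωB97M-V in def2-TZVPD. The energy of the saddle point was lowered by three tenths of a kcal/mol, a correction fitted to DFT on like steps.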